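`Fc1c(F)c(F)c([C:1]#[N+:8][S-:9])c(F)c1F.C[C:2]#[C:7]CO>>C[c:2]1[c:1](-c2c(F)c(F)c(F)c(F)c2F)[n:8][s:9][c:7]1CO`

`Fc1c(F)c(F)c([C:1]#[N+:8][S-:9])c(F)c1F.C[C:2]#[C:7]Br>>C[c:2]1[c:1](-c2c(F)c(F)c(F)c(F)c2F)[n:8][s:9][c:7]1Br`

One class holds both reactions shown: taken from left to right as drawn, either one is a 1,3-dipolar cycloaddition of a nitrile sulfide to an alkyne.

Both members have the same nitrile sulfide on the left-hand side, `Fc1c(F)c(F)c([C:1]#[N+:8][S-:9])c(F)c1F`: C1 carries a pentafluorophenyl ring and is triply bonded to N8, N8 bears a formal positive charge, and S9, bonded to N8, bears a formal negative charge. The other molecule on the left-hand side is in both members an alkyne with a methyl group on C2: `C[C:2]#[C:7]CO` in the hydroxymethyl member and `C[C:2]#[C:7]Br` in the bromo member. The right-hand side is one molecule, `C[c:2]1[c:1](-c2c(F)c(F)c(F)c(F)c2F)[n:8][s:9][c:7]1CO` in the hydroxymethyl member and `C[c:2]1[c:1](-c2c(F)c(F)c(F)c(F)c2F)[n:8][s:9][c:7]1Br` in the bromo member. Its new ring has five members, among them a nitrogen atom and a sulfur atom bonded to each other. Two bonds form, the same two in both members: C1-C2 joins the nitrile carbon to the alkyne carbon with the methyl group, and S9-C7 joins the sulfur atom to the other alkyne carbon. C1-N8 and C2-C7, each a triple bond on the left-hand side, stand as ring bonds on the right-hand side, and the formal charges on N8 and S9 are gone. The one group changed from one member to the other stands on C7: a hydroxymethyl group in the hydroxymethyl member, a bromine atom in the bromo member. On the left-hand side it sits directly on the alkyne carbon C7, an atom whose bonds change; on the right-hand side it sits on that same atom, now the ring carbon bonded to S9.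

The reaction energies compared are electronic ones, from the single level B3LYP-D3(BJ)/def2-SVP; reaction energies are ranked with their signs, the more negative being the lower, and not ranked at 1.0 kcal/mol or less apart; the same structures, those optimised in the gas phase, are used in both media; a reaction energy is, for both members, the difference between the separate, relaxed molecules of the two sides, left-hand side subtracted from right-hand side. The reaction energies in the gas phase are -79.9 kcal/mol (the hydroxymethyl member) and -82.2 kcal/mol (the bromo member), so that the bromo member lies 2.3 kcal/mol lower. In a conductor-like polarizable continuum model of acetonitrile, -77.9 kcal/mol is computed as the reaction energy of the hydroxymethyl member, -79.8 kcal/mol as that of the bromo member; the two differ by 1.9 kcal/mol, with the bromo member the lower. The difference, the bromo member's reaction energy less the hydroxymethyl member's, is itself a reaction energy: that of a formal exchange, the bromo member's reaction run forwards and the hydroxymethyl member's run backwards. From the gas phase to the conductor-like model of acetonitrile, +2.0 kcal/mol is the shift of the hydroxymethyl member's reaction energy and +2.4 kcal/mol that of the bromo member's: the difference goes from -2.3 kcal/mol to -1.9 kcal/mol, a change of 0.4 kcal/mol. For this class the count runs over 363 pairs, which draw on 281 reactions: 0.4 kcal/mol is the median size of a difference's change, 3.5 kcal/mol that of a reaction energy's shift; in eight pairs out of ten the change is 1.0 kcal/mol or less; ranking is possible in the gas phase for 186 pairs: in the conductor-like model of acetonitrile the ranking comes out the same in 168, opposite in 6, too close to call in 12; this pair is part of that count. On a further pair from this class, carry the difference in the gas phase over unchanged; eight times out of ten the difference in the conductor-like model of acetonitrile lies within 1.0 kcal/mol of that; of the 186 ranked pairs the ranking survives in 168; one reaction energy alone shifts by 3.5 kcal/mol in the median, at least double the 0.4 kcal/mol of a difference; the accuracy of the continuum model is not what these counts test. This pair's own difference changes by 0.4 kcal/mol between the two settings, within the rule's 1.0 kcal/mol; the bromo member stays the lower member, in the gas phase and in the conductor-like model of acetonitrile.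

How often such an estimate holds was counted on some computed cases of the class; for further cases it may hold less often.

B3LYP-D3(BJ)/def2-SVP puts the gas-phase reaction energies too high: on the same geometries ωB97M-V/def2-TZVP gives -88.2 kcal/mol for the hydroxymethyl member and -91.5 kcal/mol for the bromo member.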